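`CC(=O)O[C:6](/[CH:4]=[N:7]/C)=[N+:1]=[N-:3]`

An acetoxy group and a diazo unit share C6, which is also joined to the imine carbon C4, in the step drawn as `CC(=O)O[C:6](/[CH:4]=[N:7]/C)=[N+:1]=[N-:3]>>CC(=O)O[c:6]1[cH:4][n:7](C)[n:3][n:1]1`. As drawn, from left to right, this step is a ring closure of an alpha-diazoimine to a 1,2,3-triazole. C4 bears one hydrogen and is doubly bonded to N7, and N7 carries a methyl group. The diazo unit runs from C6 through N1 to the terminal nitrogen N3, with the formal plus charge on N1 and the formal minus charge on N3. The open chain places the imine nitrogen N7 and the terminal nitrogen N3 at its two ends. The one bond that forms is N7-N3, and it closes a five-membered ring made up of C6, C4, N7, N3 and N1. C4-C6 gains double-bond character, and N7-C4 and C6-N1 each drop to a single bond. N7 now bears N3, C4 and its methyl group, N3 is now bonded to both N7 and N1, and the formal charges of the diazo unit are gone. Barriers from the reactant at its lowest located minimum, in electronic energy, in the gas phase, on geometries optimised at B3LYP-D3(BJ)/def2-SVP. This step's barrier reads 7.7 kcal/mol at B3LYP-D3(BJ)/def2-SVP and 8.6 kcal/mol at B3LYP-D3(BJ)/def2-TZVP, a move by +0.9 kcal/mol. Over 80 steps of the class, computed alike, that change has a median of +1.0 kcal/mol; its middle eight tenths run from +0.5 kcal/mol to +1.3 kcal/mol: this step lies inside that span. A next step of this class computed alike: its barrier at B3LYP-D3(BJ)/def2-SVP plus the class's median, give or take 0.5 kcal/mol, is what to expect at B3LYP-D3(BJ)/def2-TZVP: it held in eight of ten or more of these steps. This step's own barriers, 7.7 kcal/mol at B3LYP-D3(BJ)/def2-SVP and 8.6 kcal/mol at B3LYP-D3(BJ)/def2-TZVP, differ by 0.9 kcal/mol; adding the median gives 8.7 kcal/mol and leaves 0.1 kcal/mol: within the allowance. This step is one of the 80 steps counted.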